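Let me start at the reactant end of the path, where the two partners stand as drawn. The whole reaction, with its labels, is `COCc1ccc([C:9]#[N+:6][S-:7])cc1.Cl[C:5]#[CH:4]>>COCc1ccc(-[c:9]2[n:6][s:7][cH:4][c:5]2Cl)cc1`. The step drawn here, read from left to right, is a 1,3-dipolar cycloaddition of a nitrile sulfide to an alkyne.

I take the left partner on its own. It holds a chain of three atoms: C9, N6 and S7. C9 is triple-bonded to N6, and N6 is singly bonded to S7. N6 carries the formal plus charge. S7 carries the formal minus charge. C9 also bears a benzene ring, and that ring has a methoxymethyl group at the opposite ring position. The atoms of that group carry no labels, so I leave it aside.

Now the other partner. It has two carbons, C5 and C4, joined by a triple bond. C5 bears the chlorine. C4 bears the hydrogen.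

Then the right side, which I compare with the left atom by atom. C9 is now bonded to C5. S7 is now bonded to C4. So two bonds form, C9-C5 and S7-C4, and I hold on to those two labels. The chain stays joined, and C5 stays joined to C4. The chlorine stays on C5. The product has a five-membered ring. C9-N6 is drawn triple on the left, and so is C5-C4. On the right each of them stands in that ring.

That settles the drawing. Now I fix how I read the calculation. The level is B3LYP-D3(BJ)/def2-SVP in the gas phase and the energies are given in electronic energy, unless something else is named; a barrier is counted from the complex of the two partners. The bond orders are of Wiberg's kind, in the IAO basis and the charges are IAO charges.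

I have one path to walk, and I walk it from the reactant end. Where does the transition state lie on it? The transition state lies at 23% of the stretch of the path in which the bonds change. The two labels to read there are C9-C5 and S7-C4. 23% into the stretch of the path in which the bonds change, the electronic energy at B3LYP-D3(BJ)/def2-SVP in the gas phase stands at 16.1 kcal/mol above the complex of the two partners; C9-C5 is 2.37 Å long (bond order 0.21), S7-C4 is 2.66 Å long (0.26).

I commit to that point as the top of the climb. How high is that climb? The calculation finds a barrier of 16.1 kcal/mol in electronic energy above the complex of the two partners at B3LYP-D3(BJ)/def2-SVP in the gas phase. Beside it stands a barrier of 18.2 kcal/mol in electronic energy above the complex of the two partners at ωB97M-V/def2-TZVP//B3LYP-D3(BJ)/def2-SVP in the gas phase.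

How far have the bond changes come at the transition state? Judged by how far the bond changes have come, the transition state is early. Along the path the bonds change in one stage.

I write that down and walk on. Past the top, I go back to C9-C5 and S7-C4. 51% into the stretch of the path in which the bonds change, the electronic energy at B3LYP-D3(BJ)/def2-SVP in the gas phase stands at 1.1 kcal/mol below the complex of the two partners; C9-C5 is 1.93 Å long (bond order 0.68), S7-C4 is 2.44 Å long (0.66). At 51% of that stretch the path is not yet at its end: the energy there lies 74.6 kcal/mol above the minimum at the product end of the path. The calculation gives a reaction energy in electronic energy between the minima at the two ends of the path at B3LYP-D3(BJ)/def2-SVP in the gas phase that comes to -75.7 kcal/mol. On the same geometries the more reliable ωB97M-V/def2-TZVP gives this step a reaction energy of -84.2 kcal/mol.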